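A: Take `COC[C:5](=[O:1])[C:8]1=[C:9]([CH3:2])CCCC1>>COC/[C:5]([OH:1])=[C:8]1\CCCC[C:9]1=[CH2:2]`: H2-O1 has to form and H2-C2 has to break.

B: Where does H2 sit in the reactant, and what lies between C2 and O1?

A: H2 sits on the methyl carbon C2, which is attached to C9 of the six-membered ring. C9 is double-bonded to C8, C8 carries the carbonyl carbon C5, and C5 is double-bonded to O1.

B: And the bonds along that chain?

A: Reading the two drawings, C2-C9 rises to a double bond, C9-C8 drops to a single bond, C8-C5 rises to a double bond and C5-O1 drops to a single bond.

A: As drawn, from left to right, this step is a [1,5] sigmatropic shift of hydrogen from a methyl group, cis to the carbonyl group, to the oxygen of an enone or enal, giving a dienol.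

B: Where was the saddle point located?

A: The saddle point and the minima on both sides were optimised at B3LYP-D3(BJ)/def2-SVP, and every other level is a single point on those geometries.

B: Two questions are open, then. How high is the barrier, and how far does its number differ from one level to another?

A: Unless something else is named, barriers are counted from the reactant at its lowest located minimum and given in electronic energy, in the gas phase, at B3LYP-D3(BJ)/def2-SVP.

B: Begin with the shifts. What happens if only the basis set changes?

A: With the functional kept and the basis set changed, from B3LYP-D3(BJ)/def2-SVP to B3LYP-D3(BJ)/6-31G(d)//B3LYP-D3(BJ)/def2-SVP the barrier, counted from the reactant at its lowest located minimum, rises by 3.7 kcal/mol; both barriers are in electronic energy in the gas phase.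

B: And with another functional on the same basis set?

A: Keeping the basis set, from B3LYP-D3(BJ)/def2-SVP to PBE0-D3(BJ)/def2-SVP//B3LYP-D3(BJ)/def2-SVP the barrier, counted from the reactant at its lowest located minimum, falls by 1.5 kcal/mol; both barriers are in electronic energy in the gas phase.

B: Three levels remain. What is the next one?

A: For the next level, from B3LYP-D3(BJ)/def2-SVP to ωB97M-V/def2-TZVP//B3LYP-D3(BJ)/def2-SVP the barrier, counted from the reactant at its lowest located minimum, rises by 3.5 kcal/mol; both barriers are in electronic energy in the gas phase.

B: And the last two, which share a functional?

A: On the first of these basis sets, from B3LYP-D3(BJ)/def2-SVP to ωB97X-D/6-311+G(d,p)//B3LYP-D3(BJ)/def2-SVP the barrier, counted from the reactant at its lowest located minimum, rises by 3.9 kcal/mol; both barriers are in electronic energy in the gas phase. On the second, from B3LYP-D3(BJ)/def2-SVP to ωB97X-D/def2-TZVP//B3LYP-D3(BJ)/def2-SVP the barrier, counted from the reactant at its lowest located minimum, rises by 3.6 kcal/mol; both barriers are in electronic energy in the gas phase.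

B: Now the barriers themselves.

A: On the geometries optimised at B3LYP-D3(BJ)/def2-SVP, the saddle point's and those of the minima on both sides, the barrier in electronic energy above the reactant at its lowest located minimum in the gas phase comes to 28.0 kcal/mol at B3LYP-D3(BJ)/def2-SVP, 31.7 kcal/mol at B3LYP-D3(BJ)/6-31G(d), 26.5 kcal/mol at PBE0-D3(BJ)/def2-SVP, 31.5 kcal/mol at ωB97M-V/def2-TZVP, 31.9 kcal/mol at ωB97X-D/6-311+G(d,p) and 31.6 kcal/mol at ωB97X-D/def2-TZVP.

B: What does the calculation have for the reaction energies, level by level?

A: The geometry's own level has an 11.4 kcal/mol reaction energy at B3LYP-D3(BJ)/def2-SVP in the gas phase, in electronic energy, between the reactant and the product, each at its lowest located minimum. Next in line stands a 15.2 kcal/mol reaction energy at B3LYP-D3(BJ)/6-31G(d)//B3LYP-D3(BJ)/def2-SVP in the gas phase, in electronic energy, between the reactant and the product, each at its lowest located minimum. Then comes an 11.0 kcal/mol reaction energy at PBE0-D3(BJ)/def2-SVP//B3LYP-D3(BJ)/def2-SVP in the gas phase, in electronic energy, between the reactant and the product, each at its lowest located minimum. The following entry is a 10.6 kcal/mol reaction energy at ωB97M-V/def2-TZVP//B3LYP-D3(BJ)/def2-SVP in the gas phase, in electronic energy, between the reactant and the product, each at its lowest located minimum. After it stands an 11.5 kcal/mol reaction energy at ωB97X-D/6-311+G(d,p)//B3LYP-D3(BJ)/def2-SVP in the gas phase, in electronic energy, between the reactant and the product, each at its lowest located minimum. The series closes with an 11.5 kcal/mol reaction energy at ωB97X-D/def2-TZVP//B3LYP-D3(BJ)/def2-SVP in the gas phase, in electronic energy, between the reactant and the product, each at its lowest located minimum.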